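Start with what sits where. In the nitrile sulfide `CCOC(=O)[C:8]#[N+:4][S-:9]`, C8 carries an ethyl ester group and is triply bonded to N4, with S9 at the far end of the chain. In the alkene `C[C:6](C)=[CH:1]OC(F)(F)F`, C6 carries two methyl groups, while C1 carries one hydrogen and a trifluoromethoxy group. The step as drawn is `CCOC(=O)[C:8]#[N+:4][S-:9].C[C:6](C)=[CH:1]OC(F)(F)F>>CCOC(=O)[C:8]1=[N:4][S:9][C@H:1](OC(F)(F)F)[C:6]1(C)C`.

The step drawn here, read from left to right, is a 1,3-dipolar cycloaddition of a nitrile sulfide to an alkene.

Two new bonds form: C8-C6 joins the carbon bearing the ester to the carbon bearing the two methyls, and S9-C1 joins the sulfur to the carbon bearing the trifluoromethoxy group. C6-C1 drops to a single bond, and C8-N4 drops from a triple to a double bond. The product has a five-membered ring made of C8, N4, S9, C1 and C6.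

The saddle point and the minima on both sides were optimised at B3LYP-D3(BJ)/def2-SVP, and every other level here is a single point on those geometries. How high is the barrier for this pair? And how far does that number differ from level to level for this one saddle point? Unless something else is named, an energy here is an electronic energy at B3LYP-D3(BJ)/def2-SVP in the gas phase, and a barrier is counted from the separated molecules.

Take the shifts before the barriers. In electronic energy in the gas phase, the change from B3LYP-D3(BJ)/def2-SVP to B3LYP/6-31G(d)//B3LYP-D3(BJ)/def2-SVP raises the barrier, counted from the separated molecules, by 10.0 kcal/mol. Next, the geometry's own level can be set beside B3LYP/def2-SVP, which is the same level with the dispersion term taken away. At B3LYP-D3(BJ)/def2-SVP, in electronic energy, the D3(BJ) dispersion term lowers the barrier, counted from the separated molecules, by 10.3 kcal/mol. A different functional with a different basis set comes next: in electronic energy in the gas phase, the change from B3LYP-D3(BJ)/def2-SVP to M06-2X/6-311+G(d,p)//B3LYP-D3(BJ)/def2-SVP raises the barrier, counted from the separated molecules, by 4.6 kcal/mol.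

Now the barrier itself, level by level. With the saddle point and the minima on both sides kept as optimised at B3LYP-D3(BJ)/def2-SVP, the barrier in electronic energy above the separated molecules in the gas phase comes to 6.5 kcal/mol at B3LYP-D3(BJ)/def2-SVP, 16.6 kcal/mol at B3LYP/6-31G(d), 16.8 kcal/mol at B3LYP/def2-SVP and 11.1 kcal/mol at M06-2X/6-311+G(d,p).

What about the two ends of the step, the separated partners and the finished ring? For the geometry's own level, the calculation has a -45.6 kcal/mol reaction energy in electronic energy between the separate, relaxed molecules of the two sides at B3LYP-D3(BJ)/def2-SVP in the gas phase. The single points give a -36.5 kcal/mol reaction energy in electronic energy between the separate, relaxed molecules of the two sides at B3LYP/6-31G(d)//B3LYP-D3(BJ)/def2-SVP in the gas phase and a -34.5 kcal/mol reaction energy in electronic energy between the separate, relaxed molecules of the two sides at B3LYP/def2-SVP//B3LYP-D3(BJ)/def2-SVP in the gas phase. Last comes a -52.5 kcal/mol reaction energy in electronic energy between the separate, relaxed molecules of the two sides at M06-2X/6-311+G(d,p)//B3LYP-D3(BJ)/def2-SVP in the gas phase.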